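I start with the bonds. The reactant is `C[C:6](C[C:9](N)([NH2:5])[CH2:2]O)=[O:4]`, the product `[H]/[N:5]=[C:9](\N)C[C:6](C)([OH:4])[CH2:2]O`. C2-C6 forms. O4-H5 forms. C9-C2 breaks. N5-H5 breaks. Two bonds form and two break, in a single molecule. C2 carries a hydroxyl group and leaves C9 for C6. H5 leaves N5 for O4. In the drawings C9-N5 rises to a double bond, and C6-O4 drops to a single bond. The reacting atoms form a ring of six at the transition state. Which other reactions change the same bonds, and what can they tell me before I look at this case itself?

The class is defined by the bonds that form, break and change their bond order (C2-C6 and O4-H5 form, C9-C2 and N5-H5 break, and C9-N5 and C6-O4 change their bond order), by one reactant molecule and by the RGD1 data set, computed anew at B3LYP-D3(BJ)/def2-SVP; nothing else is shared by rule. The numbers of the class are counted over 47 of the reactions of this class from the RGD1 data set that we have computed anew, each with a path of our own that joins its two ends.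

I want an energy from this set of reactions. I fix the convention now: what follows is electronic energy at ωB97M-V/def2-TZVP on geometries from B3LYP-D3(BJ)/def2-SVP in the gas phase wherever nothing else is named, with each barrier counted from the minimum at the reactant end of the path.

How close does such a card come to its own entries? The test over the set yields a mean absolute error of 12.1 kcal/mol for the card's own estimate of the barrier in electronic energy (the median of the other members), each member left out in turn. I keep that number beside whatever comes next.

Now the anchor. How high do these barriers lie? The set has a median barrier of the class of 69.4 kcal/mol in electronic energy above the minimum at the reactant end of the path. Toward the upper end stands a 90th-percentile barrier of the class of 89.9 kcal/mol.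

What does the card say for my reaction, when my reaction is taken out of the count? Here the class card's estimate of 69.5 kcal/mol for the barrier in electronic energy above the minimum at the reactant end of the path at ωB97M-V/def2-TZVP//B3LYP-D3(BJ)/def2-SVP in the gas phase, made without this reaction, came out 2.5 kcal/mol too high.

Next, the case itself. The calculation finds a barrier of 67.0 kcal/mol in electronic energy above the minimum at the reactant end of the path at ωB97M-V/def2-TZVP//B3LYP-D3(BJ)/def2-SVP in the gas phase. From one end of the path to the other it has a reaction energy of -0.8 kcal/mol in electronic energy between the minima at the two ends of the path at ωB97M-V/def2-TZVP//B3LYP-D3(BJ)/def2-SVP in the gas phase.

Energies done. I move to the lengths. I take the breaking carbon-carbon bond as my starting point. Over the set there is a median C9-C2 length of 2.38 Å at the transition states of the class, with a 10th-percentile C9-C2 length of 2.14 Å. For my reaction, the class card's estimate of 2.39 Å for C9-C2 at the transition state, made without this reaction, came out 0.01 Å too long. The optimised saddle point has C9-C2 measuring 2.38 Å at the transition state.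

Then the new carbon-carbon bond. How near has C2 come to C6? For that bond, the class card's estimate of 1.97 Å for C2-C6 at the transition state, made without this reaction, came out 0.22 Å too short. The saddle point itself shows C2-C6 measuring 2.19 Å at the transition state.

Now the hydrogen, H5. Where does it stand between N5 and O4? On the nitrogen side the set gives a median N5-H5 length of 1.08 Å at the transition states of the class. For this reaction, the class card's estimate of 1.08 Å for N5-H5 at the transition state, made without this reaction, came out 0.03 Å too long, and its own geometry has N5-H5 measuring 1.05 Å at the transition state. On the oxygen side the set reaches a 90th-percentile O4-H5 length of 1.73 Å at the transition states of the class. For the case in hand, the class card's estimate of 1.57 Å for O4-H5 at the transition state, made without this reaction, came out 0.15 Å too short, while the structure has O4-H5 measuring 1.72 Å at the transition state.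

Lengths alone leave a question open: how far has each of the four bonds changed? I need a measure for that, and by bond order is meant the Wiberg bond order in the IAO basis, at B3LYP-D3(BJ)/def2-SVP. Between the two carbon-carbon bonds, at the transition state, C2-C6 is less advanced than C9-C2. Between the new carbon-carbon bond and the hydrogen on nitrogen, C2-C6 is further along than N5-H5 at the transition state. For the two bonds to H5, at the transition state, N5-H5 and O4-H5 are about equally far along. And where along the path does the saddle point lie? By the computed bond orders, the transition state is early.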